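Which bonds have to be made and broken to get across `O=c1o[cH:2][cH:3][cH:6][cH:9]1.CN(C)C(=O)[C:7]#[CH:1]>>CN(C)C(=O)[C:7]1=[CH:1][C@H:9]2C(=O)O[C@@H:2]1[CH:3]=[CH:6]2`, and what is its reaction energy?

The step drawn here, read from left to right, is a Diels-Alder reaction of a 2-pyrone with an alkyne.

Two bonds have to be made, C9-C1 and C2-C7, and no bond between two atoms has to be broken outright. Both new bonds join the ring of `O=c1[cH:9][cH:6][cH:3][cH:2]o1` to the two carbons of the triple bond of `[CH:1]#[C:7]C(=O)N(C)C`. In the ring, C9 stands next to the carbonyl carbon and C2 next to the ring oxygen. In the alkyne, C7 carries the dimethylamide group and C1 carries a hydrogen. The new bonds therefore link C1 to the carbon next to the carbonyl group, and the amide-bearing C7 to the carbon next to the ring oxygen. Inside the ring, C3-C2 drops to a single bond, C9-C6 drops to a single bond, and C6-C3 rises to a double bond. C1-C7, a triple bond in the alkyne, is a double bond in the product `CN(C)C(=O)[C:7]1=[CH:1][C@@H:9]2[CH:6]=[CH:3][C@H:2]1OC2=O`. That product is one molecule, a bridged lactone. Three two-atom bridges span its two bridgehead carbons: one is the lactone's oxygen and carbonyl carbon, and the other two each hold a carbon-carbon double bond. The bridgeheads are C2 and C9, both drawn as stereocentres.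

Throughout this class two molecules become one; both reaction energies are differences between the separate, relaxed molecules of the two sides, product side less reactant side; everything here is at B3LYP-D3(BJ)/def2-SVP in the gas phase, the geometries and harmonic frequencies too; 298.15 K, every species an ideal gas at 1 atm. The correction of this step is +18.3 kcal/mol: its reaction energy is -38.9 kcal/mol in electronic energy and -20.6 kcal/mol in free energy. By itself the entropy term is +15.1 kcal/mol: of two molecules' translation and rotation only one molecule's is left in the product; zero-point energy and thermal enthalpy make up the other +3.2 kcal/mol of the correction. Across all classes, over 22,021 computed steps in which two molecules become one (none larger than 28 non-hydrogen atoms), the median correction is +18.1 kcal/mol, four in five from +16.1 kcal/mol to +19.7 kcal/mol; where no class is known, add 18.1 kcal/mol to the electronic reaction energy and keep a margin of 2.0 kcal/mol. The margin is too narrow for some kinds of joining, though, whose correction is only about 15 kcal/mol. +18.1 kcal/mol is the median correction of 389 counted steps of this one class; four in five of them lie from +16.6 kcal/mol to +18.9 kcal/mol; the step told here stands inside that range. To estimate the reaction energy in free energy of a further step of this class, add 18.1 kcal/mol to its electronic reaction energy and allow 1.5 kcal/mol (how far that range reaches from its median); a margin here is on the correction alone, not on the reaction energy's own accuracy. Here the rule by the count of molecules yields -20.8 kcal/mol and the calculation -20.6 kcal/mol: a gap of 0.2 kcal/mol, inside that rule's margin of 2.0 kcal/mol. Worked with the class's median, -38.9 kcal/mol plus 18.1 kcal/mol comes to -20.8 kcal/mol, 0.2 kcal/mol from the computed -20.6 kcal/mol, inside the class's margin of 1.5 kcal/mol; on this step neither rule is the closer.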